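The question: how high is the barrier on each of the two ways in which `COC(=O)[CH:2]=[N+:9]=[N-:1]` and `CCCC[C:7]#[CH:6]` can close a ring, and what separates the two transition states?

In the diazo compound, C2 bears one hydrogen and the ester group, and it is bonded to N9, which in turn is bonded to the terminal atom N1. In the alkyne, C6 is the bare terminus with its one hydrogen, and C7 bears the butyl chain. The reacting ends are C2 and N1 on one molecule and C6 and C7 on the other. Two pairings are possible, and each of them closes a ring of five atoms.

The substituted carbon at carbon path is drawn as `COC(=O)[CH:2]=[N+:9]=[N-:1].CCCC[C:7]#[CH:6]>>CCCC[C:7]1=[CH:6][N:1]=[N:9][C@@H:2]1C(=O)OC`. Here C2-C7 and N1-C6 form, and the product `CCCC[C:7]1=[CH:6][N:1]=[N:9][C@@H:2]1C(=O)OC` has the ester-bearing C2 and the butyl-bearing C7 as neighbours in the ring. The substituted carbon at nitrogen path is drawn as `COC(=O)[CH:2]=[N+:9]=[N-:1].CCCC[C:7]#[CH:6]>>CCCC[C:7]1=[CH:6][C@H:2](C(=O)OC)[N:9]=[N:1]1`. Here C2-C6 and N1-C7 form, and in the product `CCCC[C:7]1=[CH:6][C@H:2](C(=O)OC)[N:9]=[N:1]1` the ring atom C6 stands between C2 and C7, with C7 bonded to N1. On both paths C2-N9 drops to a single bond, and the triple bond between the two alkyne carbons ends as a double bond.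

The forecaster reasoned that the diazo compound would concentrate its reactive orbital density on C2 and that N1 would be the weaker end. It reasoned that the butyl chain would push density toward C6 and enlarge the orbital coefficient there. Pairing the large coefficient on C2 with the large one on C6 should then give the better overlap. The forecaster argued that bringing C2 against C7 would force the ester group and the butyl chain into the same region of space. Pairing C2 with C6 should keep these two groups on opposite corners of the forming ring. The forecaster expected that the substituted carbon at nitrogen path would have the lower barrier.

The setting, unless another is named: electronic energy, ωB97M-V/def2-TZVP//B3LYP-D3(BJ)/def2-SVP, the gas phase, with a barrier measured from the separated molecules. Turning to the two barriers, the blind forecast that the substituted carbon at nitrogen path would have the lower barrier does not hold: the barrier in electronic energy above the separated molecules at ωB97M-V/def2-TZVP//B3LYP-D3(BJ)/def2-SVP in the gas phase on the substituted carbon at nitrogen path, 19.5 kcal/mol, and that on the substituted carbon at carbon path, 19.9 kcal/mol, are about the same. As a gap between the paths, the barrier in electronic energy above the separated molecules at ωB97M-V/def2-TZVP//B3LYP-D3(BJ)/def2-SVP in the gas phase of the substituted carbon at carbon path and that of the substituted carbon at nitrogen path lie 0.4 kcal/mol apart, which counts as about the same. The substituted carbon at nitrogen path and the substituted carbon at carbon path lie too close to name a winner.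

The next question is what the two transition states look like. In each of them the reacting atoms form a ring of five atoms, and the carbonyl group on C2 is s-trans, with its oxygen on the side of its bond to C2 away from the double bond C2-N9. The optimised structure has C2-C7 at 2.28 Å and N1-C6 at 2.18 Å at the transition state of the substituted carbon at carbon path. Across the fork, the calculation places C2-C6 at 2.20 Å and N1-C7 at 2.28 Å at the transition state of the substituted carbon at nitrogen path.

How far the bonds have come is the next point, and the charges belong with it. Bond orders are Wiberg bond orders in the IAO basis and charges are IAO charges, at B3LYP-D3(BJ)/def2-SVP. Along the reaction coordinate, the transition state is early in both paths. At the transition state of the substituted carbon at carbon path, C2-C7 and N1-C6 are about equally far along.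

The charges can be read atom by atom, beginning at the ester-bearing carbon. At that carbon, the charge on C2 at the transition state of the substituted carbon at nitrogen path, -0.17 e, and that at the transition state of the substituted carbon at carbon path, -0.18 e, are about the same. The bare alkyne terminus shows -0.25 e on C6 at the transition state of the substituted carbon at nitrogen path and -0.25 e on C6 at the transition state of the substituted carbon at carbon path. The butyl-bearing carbon shows -0.05 e on C7 at the transition state of the substituted carbon at nitrogen path and -0.04 e on C7 at the transition state of the substituted carbon at carbon path. The terminal nitrogen shows -0.07 e on N1 at the transition state of the substituted carbon at nitrogen path and -0.05 e on N1 at the transition state of the substituted carbon at carbon path.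

For the ring products, the reaction energy in electronic energy between the separate, relaxed molecules of the two sides at ωB97M-V/def2-TZVP//B3LYP-D3(BJ)/def2-SVP in the gas phase on the substituted carbon at nitrogen path, -47.6 kcal/mol, and that on the substituted carbon at carbon path, -48.3 kcal/mol, are about the same. For the same transition states, the barrier in electronic energy above the separated molecules at B3LYP-D3(BJ)/def2-SVP in the gas phase on the substituted carbon at nitrogen path, 15.7 kcal/mol, is higher than that on the substituted carbon at carbon path, 14.6 kcal/mol.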